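Which bonds are made and which are broken in `c1coc([S@@:8]([S:7][CH3:4])=[O:2])c1>>[CH2:4]=[S:7].c1coc([S:8][OH:2])c1`?

H4-O2 has to be made, and H4-C4 and S7-S8 have to be broken. The step drawn here, read from left to right, is a syn elimination of a thiosulfinate over five centres, giving a thiocarbonyl compound and a sulfenic acid.

On the left stands one molecule, `[CH3:4][S:7][S@@:8](=[O:2])c1ccco1`. It is a furan ring bearing a chain of two sulfur atoms, with S8 attached to the ring and S7 attached to S8. S7 carries a methyl group, whose carbon is C4, and H4 is one of the three hydrogens on C4. O2 is drawn on S8 with a double bond, and S8 is drawn as a stereocentre.

On the right stand two molecules. In the sulfenic acid, `[OH:2][S:8]c1ccco1`, the sulfur-oxygen bond at S8 is drawn single, O2 is a hydroxyl oxygen, and S8 carries a stereo mark nowhere. The thiocarbonyl compound, `[CH2:4]=[S:7]`, holds C4 and S7 with the two remaining hydrogens on C4, and C4-S7 rises to a double bond.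

A single level serves throughout, B3LYP-D3(BJ)/def2-SVP in the gas phase, for geometries and harmonic frequencies too; in this class one molecule becomes two; for both reaction energies the reactant side's energy is taken off the product side's: a difference between the separate, relaxed molecules of the two sides; each species counts as an ideal gas at 1 atm, 298.15 K. The correction of this step is -13.5 kcal/mol: its reaction energy is 16.2 kcal/mol in electronic energy and 2.7 kcal/mol in free energy. The entropy term alone comes to -11.5 kcal/mol: two molecules move and turn freely where one did, and what was vibration is now free motion; beside the entropy term stands -2.0 kcal/mol of zero-point energy and thermal enthalpy. Whatever the class, over 8,144 computed steps in which one molecule becomes two, the largest with 24 non-hydrogen atoms, the corrections centre on a median of -15.1 kcal/mol, with four in five between -17.1 kcal/mol and -13.3 kcal/mol; so a step of no known class is estimated by its electronic reaction energy less 15.1 kcal/mol, with 2.0 kcal/mol as the margin. The margin is too narrow for some kinds of splitting, though, which take off about 18 kcal/mol. Counting this class alone, 83 steps give a median correction of -14.2 kcal/mol, four in five between -15.4 kcal/mol and -13.5 kcal/mol; this step lies at the upper end of that range. To estimate the reaction energy in free energy of a further step of this class, take 14.2 kcal/mol off its electronic reaction energy and allow 1.2 kcal/mol, that range's farthest reach from its median; it is the correction's spread that the margin measures: how accurate the reaction energy is at this level is another matter. On this step, by the count of molecules alone, 16.2 kcal/mol less 15.1 kcal/mol gives 1.1 kcal/mol, 1.6 kcal/mol from the computed 2.7 kcal/mol: inside the count's margin of 2.0 kcal/mol. Worked with the class's median, 16.2 kcal/mol less 14.2 kcal/mol comes to 2.0 kcal/mol, 0.7 kcal/mol from the computed 2.7 kcal/mol, inside the class's margin of 1.2 kcal/mol; here the class's rule comes nearer.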